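The groups on and next to the reacting atoms can be read off the reaction as drawn: `[CH2:8]=[S+:3][O-:2].C[C:7]#[C:6]c1cccnc1>>C[C:7]1=[C:6](c2cccnc2)[CH2:8][S:3][O:2]1`. As drawn, from left to right, this step is a 1,3-dipolar cycloaddition of a sulfine (a thiocarbonyl oxide) to an alkyne. In the sulfine `[CH2:8]=[S+:3][O-:2]`, C8 is a methylene end that carries two hydrogens and is double-bonded to S3. S3 carries the formal positive charge and has a single bond to O2, and O2 carries the formal negative charge and has no other substituent. S3 bears only C8 and O2. The alkyne `C[C:7]#[C:6]c1cccnc1` is internal: neither C6 nor C7 bears a hydrogen. C7 carries a methyl group. C6 carries a pyridine ring, attached through a ring carbon, with one further ring carbon between that point of attachment and the ring nitrogen. This nitrogen is not among the reacting atoms, and the pyridine ring is drawn unchanged on both sides of the arrow. Two bonds form. C8-C6 joins the methylene end to the alkyne carbon that bears the pyridine ring, and O2-C7 joins the oxygen to the alkyne carbon that bears the methyl group. C8-S3 drops to a single bond, and C6-C7 drops to a double bond. S3-O2 is drawn as a single bond on both sides. The product `C[C:7]1=[C:6](c2cccnc2)[CH2:8][S:3][O:2]1` holds a new ring through C8, S3, O2, C7 and C6, with no formal charge on S3 or O2; its carbon-carbon double bond carries the methyl group at one end and the pyridine ring at the other. The geometries come from B3LYP-D3(BJ)/def2-SVP; the barriers, electronic energies in the gas phase, count from the complex of the two partners. 21.5 kcal/mol at B3LYP-D3(BJ)/def2-SVP, 28.0 kcal/mol at ωB97M-V/def2-TZVP: this step's barrier moves by +6.5 kcal/mol between the two. Over 40 steps of the class, computed alike, that change has a median of +6.9 kcal/mol; its middle eight tenths run from +5.9 kcal/mol to +7.6 kcal/mol: this step lies inside that span. A next step of this class computed alike: its barrier at B3LYP-D3(BJ)/def2-SVP plus the class's median, give or take 1.0 kcal/mol, is what to expect at ωB97M-V/def2-TZVP: it held in eight of ten or more of these steps. This step's own sum, 28.4 kcal/mol, misses its barrier at ωB97M-V/def2-TZVP by 0.4 kcal/mol: within the allowance.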